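Problem. The reactant `C=C(C)N(O)CCC` is set to split into ethane and a nitrogen-bearing fragment: `C=C(C)[N:8](O)[CH2:4][CH2:7]C>>[H]/[C-:4]=[N+:8](\O)C(=C)C.C[CH3:7]`. How high is the barrier, and what are the three distances C7-H4, C4-H4 and C4-C7 at the transition state? The convention for the answer: the level is B3LYP-D3/TZVP in the gas phase and the energies are given in electronic energy, unless something else is named; a barrier is counted from the reactant as the data set optimised it on its own. The energies are the RGD1 data set's own, at B3LYP-D3/TZVP; the set assigned the saddle point to this reaction with a trained classifier and reports no path followed from it at a DFT level; bond orders and charges are ours, at B3LYP-D3(BJ)/def2-SVP on the data set's geometries.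

Solution. Read the drawn structures side by side. In the reactant, N8 carries a hydroxyl group, an isopropenyl group and a propyl chain. C4 is the chain carbon bonded to N8. It bears H4 and is bonded to C7, and C7 carries the terminal methyl group. In the products, C7 and its methyl group appear as ethane, with the former H4 now on C7. So C4-C7 breaks, C4-H4 breaks and C7-H4 forms. The other product keeps C4 on N8. It is drawn with a formal negative charge on C4, a formal positive charge on N8 and a double bond between the two. The three reacting atoms C4, H4 and C7 make up a ring of three atoms at the saddle point.

What would one say without a computer? The forecaster pictured a tight three-centre arrangement, with the hydrogen bridging the two carbons while the carbon-carbon bond was partly severed. It reasoned that such a bridged shift should be costly, since the hydrogen would sit between the two carbons at an unfavourable angle. The forecaster thought that the charge separation growing on carbon and nitrogen would be only partly made good by the nitrogen lone pair and the oxygen. It argued that the groups on nitrogen should help the growing iminium character, so that the barrier should come in below that of a plain alkane elimination but above typical pericyclic values. For the geometry, the forecaster expected a considerably stretched carbon-carbon bond and a new bond to hydrogen that would still be long.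

Now the height of the climb. The calculation gives a 73.2 kcal/mol barrier in electronic energy at B3LYP-D3/TZVP in the gas phase (above the reactant as the data set optimised it on its own). On the barrier: the blind forecast of 72.0 kcal/mol for the barrier in electronic energy at B3LYP-D3/TZVP in the gas phase (above the reactant as the data set optimised it on its own) came out 1.2 kcal/mol too low, which counts as a hit. For the balance between the two sides the calculation gives a 47.5 kcal/mol reaction energy in electronic energy at B3LYP-D3/TZVP in the gas phase (between the molecules of the two sides, each as the data set optimised it on its own). For the way back, ethane adding to the other product, it gives a reverse barrier of 25.7 kcal/mol in electronic energy at B3LYP-D3/TZVP in the gas phase (above the separate products, each as the data set optimised it on its own).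

Next the shape of the three-membered ring. The calculated saddle point has C7-H4 at 1.49 Å and C4-H4 at 1.18 Å and C4-C7 at 2.30 Å at the transition state. On the new bond to hydrogen: the forecast of 1.45 Å for C7-H4 came out 0.04 Å too short, which counts as a hit. On the carbon-carbon distance: the forecast of 2.15 Å for C4-C7 came out 0.15 Å too short, which counts as a hit. On which carbon H4 sits closer to: C4-H4 at the transition state, 1.18 Å, is shorter than C7-H4, 1.49 Å.

How far has each bond changed at this geometry? A word on the measure: bond orders are Wiberg bond orders in the IAO basis and charges are IAO charges, at B3LYP-D3(BJ)/def2-SVP on the data set's geometries. For the two breaking bonds, the bond order of C4-H4 at the transition state, 0.67, is larger than that of C4-C7, 0.50. In terms of progress, C4-C7 has made 49% of its change in bond order at the transition state, and C4-H4 has made 29% of its change in bond order. For the forming bond, C7-H4 has made 28% of its change in bond order. The bond from C4 to nitrogen is the remaining question, and the calculation gives a C4-N8 bond order of 1.33. On where the saddle point stands overall: this is an early transition state.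

In short: a barrier of 73.2 kcal/mol in electronic energy at B3LYP-D3/TZVP in the gas phase (above the reactant as the data set optimised it on its own); C7-H4 at 1.49 Å and C4-H4 at 1.18 Å and C4-C7 at 2.30 Å at the transition state.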